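Consider the reactant end of the path, where the molecule is `CCC(=O)C1(C)CC[C:1](=[O+:8][O-:5])CC1`. It contains a six-membered carbon ring. One ring carbon carries a methyl group and a propanoyl side chain. The opposite ring carbon, C1, is double-bonded to O8, which bears a formal positive charge, and O8 is bonded to O5, which bears a formal negative charge. The two formal charges cancel, so the molecule is neutral overall. With labels on the reacting atoms, the step as drawn is `CCC(=O)C1(C)CC[C:1](=[O+:8][O-:5])CC1>>CCC(=O)[C@]1(C)CC[C@:1]2(CC1)[O:8][O:5]2`. The step drawn here, read from left to right, is a closure of a carbonyl oxide to a dioxirane.

The drawn product, `CCC(=O)C1(C)CC[C:1]2(CC1)[O:8][O:5]2`, contains a three-membered ring of one carbon and two oxygens, spiro-joined to the six-membered carbon ring. C1-O5 is the one bond that forms. C1-O8 drops to a single bond. In the product C1 has four single bonds, two to ring carbons and one to each oxygen, and neither O8 nor O5 bears a formal charge. The oxygen-oxygen link is drawn single on both sides, and the methyl group and the side chain are drawn alike on both sides. The drawn structures settle which bonds change. They leave open where the transition state lies, how high it stands and how far the bond change has come there, and each matter is taken up where the path reaches it.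

Unless something else is named, barriers are counted from the minimum at the reactant end of the path and given in electronic energy, in the gas phase, at B3LYP-D3(BJ)/def2-SVP. Charges are IAO charges and bond orders are Wiberg bond orders in the IAO basis.

The atoms to follow along the path are C1 and O5. 1% into the stretch of the path in which the bonds change, the electronic energy at B3LYP-D3(BJ)/def2-SVP in the gas phase stands at 21.7 kcal/mol above the minimum at the reactant end of the path; C1-O5 is 2.02 Å long (bond order 0.34).

On the stretch in which C1-O5 forms, where does the transition state lie? The transition state lies at 8% of the stretch of the path in which the bonds change.

How high does the transition state for closing C1-O5 stand? The calculation finds a barrier that comes to 21.9 kcal/mol in electronic energy above the minimum at the reactant end of the path at B3LYP-D3(BJ)/def2-SVP in the gas phase. Beside it stands a barrier that comes to 19.3 kcal/mol in electronic energy above the minimum at the reactant end of the path at ωB97M-V/def2-TZVP//B3LYP-D3(BJ)/def2-SVP in the gas phase.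

How far has the change at C1 and O5 come at the transition state? Judged by how far the bond change has come at the transition state, 12% (under 40% early, over 60% late), the transition state is early; the per cent of the stretch says where it lies on the way, which is another measure. The path has a single stage.

Where along the stretch does C1-O5 reach the midpoint of its change? C1-O5 is half changed at 39% of the stretch of the path in which the bonds change.

The bond to read again is C1-O5. 76% into the stretch of the path in which the bonds change, the electronic energy at B3LYP-D3(BJ)/def2-SVP in the gas phase stands at 0.5 kcal/mol above the minimum at the reactant end of the path; C1-O5 is 1.58 Å long (bond order 0.82).

The path goes on beyond the point at 76% of that stretch: the energy there is still 21.1 kcal/mol above the minimum at the product end of the path. The step comes with a -20.6 kcal/mol reaction energy in electronic energy between the minima at the two ends of the path at B3LYP-D3(BJ)/def2-SVP in the gas phase.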